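Note to self: read the drawing before anything else. Groups on the reacting atoms, as drawn in `C[C@@H:1]1[C:7](=O)[CH:9]=[C:5]1c1ccoc1>>C/[CH:1]=[C:5](\c1ccoc1)[CH:9]=[C:7]=O`: C1 bears a methyl group and one hydrogen, C5 bears a furan ring, attached through a furan carbon that is not bonded to the furan oxygen, C7 is the carbonyl carbon, and C9 bears one hydrogen. The reactant is a four-membered carbon ring holding a ketone and one double bond, with the furan as its substituent on the alkene. In the ring, C1 is the stereocentre and stands between C7 and C5, and the ring double bond joins C9 and C5. One step is drawn: C7-C1 breaks and the ring opens. Along with that break, C5-C1 rises to a double bond, C9-C5 drops to a single bond, and C7-C9 rises to a double bond. The product is an open chain ending in a ketene, with C7 as its middle carbon, doubly bonded to C9 and to the oxygen. C1 is now an alkene carbon, no longer a stereocentre, and its new double bond partner C5 bears the furan ring and C9.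

We have computed 41 reactions of this reaction's class ourselves and counted them into a card (a summary in numbers, counted over reactions of one class); as drawn, each of them is an electrocyclic ring opening of a cyclobutenone to a vinylketene; these reactions all start from a 4-methylcyclobutenone with a group at position 3; the card takes, of each reaction, the path that forms the new stereogenic double bond in the (Z) form. At ωB97M-V/def2-TZVP//B3LYP-D3(BJ)/def2-SVP in the gas phase, all energies are electronic; a barrier counts from the minimum at the reactant end of the path. The card's median barrier is 27.9 kcal/mol, and eight of ten of its barriers lie between 27.0 kcal/mol and 31.3 kcal/mol. The card checks itself: one member is left out and estimated by the median of the rest, and so each in turn; the mean miss is 1.0 kcal/mol, and for 83% of the members the estimate comes within two kcal/mol. The other members' median gives this reaction 27.9 kcal/mol. This reaction's barrier from the calculation itself is 27.3 kcal/mol. That lies inside the span of the card's middle eight tenths. The estimate stands 0.6 kcal/mol too high, which is smaller than the 1.0 kcal/mol that the card errs by on the mean. At the saddle point, for C7-C1 eight of ten of the card's reactions have 2.08 Å to 2.12 Å, the card estimates 2.09 Å, and the calculation gives 2.10 Å.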